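`C/[N:2]=[C:9](\C)[O:3][c:1]1cccc(F)c1>>C[N:2]([C:9](C)=[O:3])[c:1]1cccc(F)c1`

`COC(=O)c1ccc[c:1]([O:3]/[C:9](C)=[N:2]/C)c1>>COC(=O)c1ccc[c:1]([N:2](C)[C:9](C)=[O:3])c1`

As drawn, from left to right, either reaction is a Chapman rearrangement.

One ring substituent separates the two reactions: the fluoro member has a fluorine atom on the ring, and the methoxycarbonyl member has an ester group on the same ring position, joined through its carbonyl carbon. Both reactants are aryl imidates. C9 carries a methyl group, a double bond to N2 and a single bond to O3; N2 carries a second methyl group, and O3 links C9 to the ring carbon C1. In both members the aryl ring passes from oxygen to nitrogen: C1-N2 forms and C1-O3 breaks. In the same step, O3-C9 rises to a double bond and C9-N2 drops to a single bond. The changed group stands on none of these atoms and on neither ring carbon next to C1. One ring carbon bearing hydrogen lies between C1 and the carbon that holds the group, which places the group meta to C1. No bond of the substituent forms or breaks in either member. Each product is a tertiary amide: N2 bears a methyl group, the aryl ring and C9, while C9 bears a methyl group and a double bond to O3. The aryl ring of each product retains the fluorine atom or the ester group on its original carbon.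

The energies at both levels rest on the geometries optimised at B3LYP-D3(BJ)/def2-SVP; gaps of 1.0 kcal/mol or less are left uncalled; a barrier means, for both members, the height above the reactant at its lowest located minimum; electronic energy and the gas phase apply to every barrier here.

The fluoro member's barrier stands at 39.7 kcal/mol and the methoxycarbonyl member's at 40.0 kcal/mol at B3LYP-D3(BJ)/def2-SVP, a gap of 0.3 kcal/mol: too close to call.

At B3LYP-D3(BJ)/def2-TZVP the calculation gives 38.6 kcal/mol for the fluoro member and 39.7 kcal/mol for the methoxycarbonyl member; between the two lies a gap of 1.1 kcal/mol, the fluoro member being the lower.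

Going from B3LYP-D3(BJ)/def2-SVP to B3LYP-D3(BJ)/def2-TZVP, the barrier of the fluoro member moves by -1.1 kcal/mol, that of the methoxycarbonyl member by -0.3 kcal/mol: the gap (the methoxycarbonyl member's barrier less the fluoro member's) goes from +0.3 kcal/mol to +1.1 kcal/mol and so moves by 0.8 kcal/mol.

Over 178 counted pairs, made of 132 reactions of this class, barriers move by 0.6 kcal/mol in the median, gaps by 0.3 kcal/mol, each taken without its sign; in eight of ten pairs the gap moves by 0.7 kcal/mol at most; of the 99 pairs whose gap is called at B3LYP-D3(BJ)/def2-SVP, the order at B3LYP-D3(BJ)/def2-TZVP is the same in 83, the reverse in none and too close to call in 16; this pair is among those counted.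

With a further pair of the class in view, the estimate of the gap at B3LYP-D3(BJ)/def2-TZVP is the gap at B3LYP-D3(BJ)/def2-SVP, to within 0.7 kcal/mol in eight cases of ten; against a gap's 0.3 kcal/mol, a barrier's own median move is 0.6 kcal/mol: twice as much or more; what is counted is what the change of level does to a pair's gap, not the error of either level.

Worked on this pair: a move of 0.8 kcal/mol, beyond the allowance of 0.7 kcal/mol; too close to call at B3LYP-D3(BJ)/def2-SVP, the pair's order is called at B3LYP-D3(BJ)/def2-TZVP: the fluoro member has the lower barrier.

How often such an estimate holds was counted on some computed cases of the class; for further cases it may hold less often.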